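Start with what hangs on the reacting atoms in `C[N-:1][N+:4]#[C:5]C(F)(F)F.COC(=O)CC[C:9]#[CH:3]>>COC(=O)CC[c:9]1[n:1](C)[n:4][c:5](C(F)(F)F)[cH:3]1`. N1 carries a methyl group and the formal negative charge. N4, bonded to N1, carries the formal positive charge and is triple-bonded to C5, and C5 carries the trifluoromethyl group. On the other partner, the triple bond joins C9 and C3. C3 carries one hydrogen, while C9 carries a chain of two methylene groups that ends in the ester group. Two bonds form, C5-C3 and N1-C9, so the alkyne end with the hydrogen joins the carbon with the trifluoromethyl group, and the alkyne carbon with the chain joins the methylated nitrogen. The reacting atoms form a ring of five atoms at the transition state, and `COC(=O)CCc1cc(C(F)(F)F)nn1C` keeps that ring.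

As drawn, from left to right, this step is a 1,3-dipolar cycloaddition of a nitrile imine to an alkyne.

The forecaster judged the nitrile imine a reactive dipole and the terminal alkyne an acceptable but unactivated partner. It reasoned that the ester group stood too remote to conjugate with the alkyne. The forecaster expected the electronic barrier to contain only the cost of distortion and bonding, and it reasoned that the linear dipole must bend. The forecaster expected a strongly exothermic step. It reasoned that two pi bonds would be traded for two sigma bonds, that the dipole would lose its charge separation and that a pyrazole ring would be created.

Turning to energies, unless something else is named, an energy here is an electronic energy at ωB97M-V/def2-TZVP on geometries from B3LYP-D3(BJ)/def2-SVP in the gas phase and a barrier is counted from the separated molecules. The climb to the saddle point comes to a barrier of 7.3 kcal/mol above the separated molecules, in electronic energy at ωB97M-V/def2-TZVP//B3LYP-D3(BJ)/def2-SVP in the gas phase. The blind forecast of 12.0 kcal/mol for the barrier in electronic energy above the separated molecules at ωB97M-V/def2-TZVP//B3LYP-D3(BJ)/def2-SVP in the gas phase came out 4.7 kcal/mol too high.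

This same saddle point can be quoted in several kinds of energy. Zero-point energy is the vibrational energy that a molecule keeps even at absolute zero. With it comes a barrier of 8.2 kcal/mol above the separated molecules, in electronic energy with zero-point energy at ωB97M-V/def2-TZVP//B3LYP-D3(BJ)/def2-SVP in the gas phase. Enthalpy is next, with a barrier of 7.8 kcal/mol above the separated molecules, in enthalpy at ωB97M-V/def2-TZVP//B3LYP-D3(BJ)/def2-SVP in the gas phase. Free energy then brings a barrier of 22.2 kcal/mol above the separated molecules, in free energy (harmonic, 1 atm) at ωB97M-V/def2-TZVP//B3LYP-D3(BJ)/def2-SVP in the gas phase. The low-mode treatment gives a barrier of 22.7 kcal/mol above the separated molecules, in free energy (low modes after Grimme, 1 atm) at ωB97M-V/def2-TZVP//B3LYP-D3(BJ)/def2-SVP in the gas phase. A change of standard state then gives a barrier of 20.8 kcal/mol above the separated molecules, in free energy (low modes after Grimme, 1 M) at ωB97M-V/def2-TZVP//B3LYP-D3(BJ)/def2-SVP in the gas phase.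

All of that counts from the separated molecules. The other zero is the complex of the two partners, the minimum at the reactant end of the path. From there the calculation finds a barrier of 12.4 kcal/mol above the complex of the two partners, in electronic energy at ωB97M-V/def2-TZVP//B3LYP-D3(BJ)/def2-SVP in the gas phase. In free energy, the same complex gives a barrier of 13.2 kcal/mol above the complex of the two partners, in free energy (low modes after Grimme, 1 M) at ωB97M-V/def2-TZVP//B3LYP-D3(BJ)/def2-SVP in the gas phase. The distance between the two zeros can also be stated by itself. Counted from the complex of the two partners the barrier in electronic energy at B3LYP-D3(BJ)/def2-SVP in the gas phase is 9.2 kcal/mol higher than counted from the separated molecules. One caution: in a basis of this size each partner borrows the other's basis functions once the two are close, which lowers the complex and the transition state by a few kcal/mol against the separated molecules (basis-set superposition).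

Now to where the step leads. The path ends with a reaction energy that comes to -114.8 kcal/mol between the minima at the two ends of the path, in electronic energy at ωB97M-V/def2-TZVP//B3LYP-D3(BJ)/def2-SVP in the gas phase. The same path has a reaction energy that comes to -110.1 kcal/mol between the minima at the two ends of the path, in electronic energy at B3LYP-D3(BJ)/def2-SVP in the gas phase. The two sides show a reaction energy that comes to -119.9 kcal/mol between the separate, relaxed molecules of the two sides, in electronic energy at ωB97M-V/def2-TZVP//B3LYP-D3(BJ)/def2-SVP in the gas phase. The blind forecast of -72.0 kcal/mol for the reaction energy in electronic energy between the separate, relaxed molecules of the two sides at ωB97M-V/def2-TZVP//B3LYP-D3(BJ)/def2-SVP in the gas phase came out 47.9 kcal/mol too high.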